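In `[H]/N=[C:5]1\NC(=O)[CH:1]=[C:7]1O>>[H]/N=[C:5]1\NC(=O)[CH:1]1/[C-:7]=[O+]/[H]`, C7 carries a hydroxyl group and a double bond to C1, C5 carries an imine group and the ring nitrogen, and C1 carries one hydrogen and stands next to the ring carbonyl group. In this step a carbon-carbon bond forms, a carbon-carbon bond breaks, a carbon-oxygen single bond becomes a double bond and a carbon-carbon double bond becomes a single bond; the steps of its class, steps that start from one molecule, taken from a public data set and computed anew, all share this pattern of bonds between the same elements. For the class it counts which bonds change and which of them share an atom, nothing else in the molecule; no member has more than 10 non-hydrogen atoms. The reactant is a five-membered ring in which the hydroxyl group and the double bond on C7 make up an enol unit. C1 and C5 are separated by C7 on one side of the ring and by the carbonyl carbon and the nitrogen on the other. C1-C5 forms across the ring. C7-C5 breaks. C7-C1 drops to a single bond. At the saddle point, the reacting atoms C1, C5 and C7 form a ring of three atoms. The product is a four-membered ring of C1, C5, the nitrogen and the carbonyl carbon. C7 stands outside this ring as a substituent on C1, which also bears its hydrogen. C7 has two bonded neighbours, C1 and the oxygen, and carries a formal negative charge. The oxygen carries a formal positive charge and bears one hydrogen. Barriers from the minimum at the reactant end of the path, in electronic energy, in the gas phase, on geometries optimised at B3LYP-D3(BJ)/def2-SVP. At B3LYP/def2-SVP this step's barrier is 92.1 kcal/mol, at B3LYP-D3(BJ)/def2-SVP 93.0 kcal/mol: a move by +0.9 kcal/mol. Its class, 73 steps computed alike, has a median of -0.4 kcal/mol for that change, with eight of ten from -0.9 kcal/mol to +0.3 kcal/mol: this step lies over the upper end of that span. In the median the class hardly moves, by -0.4 kcal/mol: what matters is the allowance; for a next step computed alike expect the barrier at B3LYP-D3(BJ)/def2-SVP within 0.7 kcal/mol of its barrier at B3LYP/def2-SVP plus the class's median: in the class itself that held for eight of ten or more of the steps. Left as it stands, this step's 92.1 kcal/mol at B3LYP/def2-SVP lies 0.9 kcal/mol from its barrier at B3LYP-D3(BJ)/def2-SVP; the sum with the median, 91.7 kcal/mol, is 1.3 kcal/mol off, outside the allowance; here the barrier at B3LYP/def2-SVP taken as it is lies nearer than the sum. The 73 steps counted include this step.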